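`C[C:2](=O)[N:7]([NH2:8])[CH:4](C)[NH2:6]`

Let us draw the ring of five atoms that the reacting centres form at the saddle point: C4, N7, N8, H8, N6. Here is the starting molecule, `C[C:2](=O)[N:7]([NH2:8])[CH:4](C)[NH2:6]`. N7 sits in the middle and carries three things: the acetyl carbon C2, the amino nitrogen N8, and the carbon C4, which itself bears a methyl group and the amino nitrogen N6. So H8 on N8 and the lone pair on N6 are joined through the chain N8, N7, C4.

What has to happen? N8-H8 breaks, N6-H8 forms, and C4-N6 breaks. That releases ammonia, `[NH3:6]`, and leaves `[H]/[N:8]=[N+:7](\[C:2](C)=O)[CH-:4]C`, drawn with a positive charge on N7 and a negative charge on C4. In the drawing, N7-N8 rises to a double bond.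

The saddle point and the minima on both sides of it are optimised at B3LYP-D3(BJ)/def2-SVP; the other levels are single points on those geometries. We have two questions on the board. How high is the climb to this saddle point? And how much does that number move when we change the level?

Before any number, the convention: energies are given in electronic energy at B3LYP-D3(BJ)/def2-SVP in the gas phase, unless something else is named, and a barrier is counted from the minimum at the reactant end of the path. For the climb, the calculation gives a barrier of 60.3 kcal/mol in electronic energy above the minimum at the reactant end of the path at B3LYP-D3(BJ)/def2-SVP in the gas phase.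

Now we go through the other levels, one functional after another. With the dispersion term left off, the calculation gives a barrier of 60.5 kcal/mol in electronic energy above the minimum at the reactant end of the path at B3LYP/def2-SVP//B3LYP-D3(BJ)/def2-SVP in the gas phase. The next functional yields a barrier of 63.6 kcal/mol in electronic energy above the minimum at the reactant end of the path at M06-2X/def2-TZVP//B3LYP-D3(BJ)/def2-SVP in the gas phase. The third yields a barrier of 64.3 kcal/mol in electronic energy above the minimum at the reactant end of the path at ωB97M-V/def2-TZVP//B3LYP-D3(BJ)/def2-SVP in the gas phase.

What about the two ends of the path, the starting molecule against the ylide-like fragment plus ammonia? At the geometry's own level we find a reaction energy of 45.5 kcal/mol in electronic energy between the minima at the two ends of the path at B3LYP-D3(BJ)/def2-SVP in the gas phase. Then come a reaction energy of 45.4 kcal/mol in electronic energy between the minima at the two ends of the path at B3LYP/def2-SVP//B3LYP-D3(BJ)/def2-SVP in the gas phase and a reaction energy of 47.0 kcal/mol in electronic energy between the minima at the two ends of the path at M06-2X/def2-TZVP//B3LYP-D3(BJ)/def2-SVP in the gas phase. The remaining level gives a reaction energy of 48.1 kcal/mol in electronic energy between the minima at the two ends of the path at ωB97M-V/def2-TZVP//B3LYP-D3(BJ)/def2-SVP in the gas phase.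

Back to the barrier, and to our second question, in the same order of levels. According to the calculation, going from B3LYP-D3(BJ)/def2-SVP to B3LYP/def2-SVP//B3LYP-D3(BJ)/def2-SVP, in electronic energy in the gas phase, moves the barrier, counted from the minimum at the reactant end of the path, by 0.2 kcal/mol, which counts as about the same. Going from B3LYP-D3(BJ)/def2-SVP to M06-2X/def2-TZVP//B3LYP-D3(BJ)/def2-SVP, in electronic energy in the gas phase, raises the barrier, counted from the minimum at the reactant end of the path, by 3.3 kcal/mol. Going from B3LYP-D3(BJ)/def2-SVP to ωB97M-V/def2-TZVP//B3LYP-D3(BJ)/def2-SVP, in electronic energy in the gas phase, raises the barrier, counted from the minimum at the reactant end of the path, by 4.0 kcal/mol.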